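`CC(C)[C:5]#[N+:7][O-:4].C[C:1]#[C:6]Br>>CC(C)[c:5]1[n:7][o:4][c:6](Br)[c:1]1C`

`CC(C)[C:5]#[N+:7][O-:4].CO[C:6]#[C:1]C>>CO[c:6]1[o:4][n:7][c:5](C(C)C)[c:1]1C`

The two reactions drawn here belong to one class: read from left to right, each is a 1,3-dipolar cycloaddition of a nitrile oxide to an alkyne.

One group separates the two structures: C6 of the alkyne carries a bromine atom in the bromo member and a methoxy group, bound through its oxygen, in the methoxy member. The remaining atoms are common to both. One partner in each reaction is the nitrile oxide with an isopropyl group on C5; C5 is triply bonded to N7, which bears a positive formal charge, and N7 is bonded to O4, which bears a negative one. The other partner is an alkyne, with a methyl group on C1 and a triple bond between C1 and C6. Two bonds form in each reaction: C5-C1 and O4-C6. None breaks. The triple bonds C5-N7 and C1-C6 become bonds of the new ring. The changed group stands directly on a reacting atom, C6, the end of the alkyne that bonds to O4. Each product is an isoxazole, a ring of five atoms in the sequence C5, N7, O4, C6, C1, with no formal charges. The isopropyl group remains on C5, the methyl group on C1, and the varied group on C6.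

The two barriers have the same kind of zero: the separated molecules; a gap is called only where it is larger than 1.0 kcal/mol; electronic energy and the gas phase apply to every barrier here; the geometries come from B3LYP-D3(BJ)/def2-SVP for both levels. The bromo member's barrier stands at 13.9 kcal/mol and the methoxy member's at 10.4 kcal/mol at B3LYP-D3(BJ)/def2-SVP; the methoxy member's is the lower by 3.5 kcal/mol. At B3LYP-D3(BJ)/def2-TZVP one finds a barrier of 16.2 kcal/mol for the bromo member and of 13.2 kcal/mol for the methoxy member: the two lie 3.0 kcal/mol apart, and the methoxy member has the lower barrier. The bromo member's barrier moves by +2.3 kcal/mol from B3LYP-D3(BJ)/def2-SVP to B3LYP-D3(BJ)/def2-TZVP, the methoxy member's by +2.8 kcal/mol; taken as the methoxy member's barrier less the bromo member's, the gap is -3.5 kcal/mol at B3LYP-D3(BJ)/def2-SVP and -3.0 kcal/mol at B3LYP-D3(BJ)/def2-TZVP, a move of 0.5 kcal/mol. Across 244 counted pairs of 171 reactions in this class, a gap moves by 0.3 kcal/mol in the median where a barrier moves by 2.5 kcal/mol (sizes alone), and by 0.8 kcal/mol or less in eight pairs of ten; the order that is called at B3LYP-D3(BJ)/def2-SVP, in 130 pairs, stands at B3LYP-D3(BJ)/def2-TZVP in 112, is turned round in none and is too close to call in 18; this pair is among those counted. If a further pair of this class is in question, take the gap at B3LYP-D3(BJ)/def2-SVP as the estimate of the gap at B3LYP-D3(BJ)/def2-TZVP, usually to within 0.8 kcal/mol; a barrier by itself moves by 2.5 kcal/mol in the median, at least twice as far as a gap (0.3 kcal/mol); the 0.8 kcal/mol comes from the spread of the gaps' moves and says nothing of the error of either level. This pair's gap moves by 0.5 kcal/mol, within the allowance of 0.8 kcal/mol; the pair's order holds: the methoxy member has the lower barrier at B3LYP-D3(BJ)/def2-SVP and at B3LYP-D3(BJ)/def2-TZVP.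

How often such an estimate holds was counted on some computed cases of the class; for further cases it may hold less often.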